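`F/[CH:6]=[CH:3]/[CH:8]=[CH2:2].O=C1C[C:7](=[CH2:1])C(=O)O1`

Six atoms, C6, C3, C8, C2, C7 and C1, make up the ring in which the bonds change in the reaction `F/[CH:6]=[CH:3]/[CH:8]=[CH2:2].O=C1C[C:7](=[CH2:1])C(=O)O1>>O=C1C[C@@:7]2(C(=O)O1)[CH2:2][CH:8]=[CH:3][C@@H:6](F)[CH2:1]2`. Four of them, C6, C3, C8 and C2, are the carbons of an open-chain diene, with one double bond between C6 and C3 and another between C8 and C2. A fluorine atom and a hydrogen sit on C6, and C2 is an unsubstituted methylene end. The other two, C7 and C1, carry the double bond of a cyclic anhydride. C1 is a methylene end outside the anhydride's five-membered ring, and C7 is a member of that ring. Next to C7 stand a carbonyl carbon of the anhydride and a ring methylene group, which leads on to the second carbonyl carbon. The two molecules join at both ends of the diene: C2-C7 forms, and C6-C1 forms. Within the diene, C2-C8 and C3-C6 each drop to a single bond, and C8-C3 rises to a double bond. C7-C1 drops to a single bond. The product carries a new ring of six carbons, in which C6 bears the fluorine and C7 has four carbon neighbours as a member of both rings.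

50 reactions that we have computed ourselves make up a card (the numbers of one class's reactions, counted together) of this reaction's class: each is, as drawn, a Diels-Alder reaction; without exception they pair itaconic anhydride or a monosubstituted alkene with a 1-substituted or 2-substituted open-chain diene, or a 1,1-disubstituted alkene with a 2-substituted one; where a reaction has more than one path, the card counts the one that puts the dienophile's carbonyl group on its double bond exo (away from the diene's inner carbons) and places the carbon that bears it 1,3 to the diene's substituted carbon on the new ring. At ωB97M-V/def2-TZVP//B3LYP-D3(BJ)/def2-SVP in the gas phase, all energies are electronic; a barrier counts from the separated molecules. The card's barriers have a median of 16.7 kcal/mol; eight of ten lie between 15.3 kcal/mol and 22.0 kcal/mol. Estimating each member by the median of all the others gives a mean absolute error of 2.0 kcal/mol, and 72% of the members come out within two kcal/mol. The card's estimate for this reaction, made without it, comes to 16.7 kcal/mol. The calculation on this reaction itself puts the barrier at 16.8 kcal/mol. That lies inside the span of the card's middle eight tenths. The estimate stands 0.1 kcal/mol too low, which is smaller than the 2.0 kcal/mol that the card errs by on the mean. Of the two forming bonds the card counts, in each reaction, the shorter and the longer; at the saddle point, for the shorter forming bond (C6-C1 here) the card's middle eight tenths run from 2.05 Å to 2.13 Å, the card's estimate is 2.10 Å, the calculated length 2.09 Å; for the longer forming bond (C2-C7 here) the card's middle eight tenths run from 2.39 Å to 2.50 Å, the card's estimate is 2.46 Å, the calculated length 2.45 Å.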